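The problem as it is set: take `C=[N:3][C:1](C)(N(C)C)[NH:7][CH3:4]>>C=[N:3][CH3:4].[H]/[N:7]=[C:1](\C)N(C)C`. How high is the barrier above the reactant, and where does the transition state lie between the two sides? The convention for the answer comes next. The RGD1 data set reports no path followed from this saddle point at a DFT level; it assigned the saddle point to this reaction with a trained classifier. The saddle point and the energies are the set's: electronic energies at B3LYP-D3/TZVP in the gas phase, each side as the set optimised it, each molecule on its own. Ours, at B3LYP-D3(BJ)/def2-SVP on the set's geometries, are the bond orders (Wiberg, IAO basis) and the IAO charges.

I read the structures. In the reactant C1 carries a methyl group, a dimethylamino group, the methylamino nitrogen N7 and the imine nitrogen N3. The methyl carbon C4 sits on N7. In the products C4 sits on N3, and N7 is drawn with a double bond to C1. I commit to the bond list: C4-N3 forms, N7-C4 breaks, C1-N3 breaks. The reacting atoms C1, N3, C4 and N7 make a ring of four atoms at the transition state.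

Now the height. The forecaster reasoned that a methyl group handed between two nitrogens in so small a ring would have poor overlap with both. It thought the imine nitrogen should be a weak nucleophile, which should push the barrier up. The forecaster argued that the dimethylamino lone pair would take something off again. For the two partial bonds at the methyl carbon it expected long and almost equal distances, with the forming one expected to be the longer.

I turn to the computed energies. The calculation gives a 79.5 kcal/mol barrier above the reactant. On the height, the blind forecast of 48.0 kcal/mol for the barrier came out 31.5 kcal/mol too low. For the other direction I note a reverse barrier of 81.1 kcal/mol above the separate products. The two sides differ by a reaction energy that comes to -1.6 kcal/mol.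

Next question: what are the distances in the ring? The optimised saddle point has 1.99 Å for C4-N3 and 2.21 Å for N7-C4 and 1.55 Å for C1-N3 at the transition state. The forecast of 2.12 Å for C4-N3 came out 0.13 Å too long, which counts as a hit. As for the breaking bond to the methyl carbon, the forecast of 2.04 Å for N7-C4 came out 0.17 Å too short. The guess that the forming bond would be the longer of the two did not hold.

Last question: how far has each bond come? In shares, C4-N3 has made 46% of its change in bond order, and N7-C4 has made 56% of its change in bond order. For the third bond, C1-N3 has made 14% of its change in bond order. I also note that the three forming and breaking bonds have made 39% of their change in bond order on average. On position, the transition state is early.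

The answer: a barrier of 79.5 kcal/mol above the reactant at B3LYP-D3/TZVP; an early transition state.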